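What happens to the bonds of this bridged ring when it gives up its alkyne, and what barrier do I quote for the step? Start with the groups around the reacting atoms in `COc1cccc([C:6]2=[C:5](C#N)[C@H:8]3O[C@@H:9]2[CH:2]=[CH:3]3)c1>>COc1cccc([C:6]#[C:5]C#N)c1.o1[cH:8][cH:3][cH:2][cH:9]1`. As drawn, from left to right, this step is a retro-Diels-Alder loss of an alkyne from a 7-oxanorbornadiene to a furan.

The reactant is a bicyclic compound: a six-membered carbon ring of C5, C6, C9, C2, C3 and C8, with one oxygen atom linking C8 and C9 across it. C8 and C9 are the two bridgehead carbons, and each carries one hydrogen. The six-membered ring holds two carbon-carbon double bonds. One is C6-C5, and both of its carbons are substituted: C6 bears a phenyl ring with a methoxy group meta to the point of attachment, and C5 bears a cyano group. The other is C3-C2, where each carbon carries one hydrogen and no further group.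

Two bonds break, C8-C5 and C9-C6, and each of them joins a bridgehead carbon to the substituted double bond. Both bridgehead carbons keep their bonds to the oxygen atom. C6-C5 rises to a triple bond. C3-C2 drops to a single bond, while C8-C3 and C2-C9 gain double-bond character. What is new is a pair of separate molecules: a furan, whose five-membered ring consists of the oxygen atom with C8, C3, C2 and C9, and an alkyne with the methoxyphenyl ring on C6 and the cyano group on C5.

In this class one molecule passes through the saddle point; level, geometries and harmonic frequencies: B3LYP-D3(BJ)/def2-SVP; an ideal gas, 298.15 K, 1 atm; barriers count from the reactant at its lowest located minimum. The Gibbs free energy of activation is the electronic barrier plus the changes in zero-point energy and thermal enthalpy, plus the entropy term, which is minus the temperature times the change in entropy. The barrier goes from 34.2 kcal/mol in electronic energy to 30.7 kcal/mol in free energy: by -3.5 kcal/mol. The entropy term alone comes to -1.7 kcal/mol: a single molecule keeps its translation and nearly all its rotation on the way to the saddle point. 196 reactions of the class are counted: their median correction is -3.8 kcal/mol, and four of five run from -4.4 kcal/mol to -3.0 kcal/mol; here it lies inside that range. A margin of 0.8 kcal/mol around the electronic barrier less 3.8 kcal/mol took in at least four in five of these reactions: keep it for a further reaction. For this reaction the median correction gives 30.4 kcal/mol, the computed barrier 30.7 kcal/mol: a gap of 0.3 kcal/mol, inside the margin.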